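I start with what is drawn. The reactant is `C[CH-:4]/[NH+:7]=[N:9]\[C:5](N)(N)[C:1]#N`. C4 carries a methyl group, one hydrogen and a formal negative charge. Its neighbour N7 carries a hydrogen and a formal positive charge, and is drawn doubly bonded to N9. N9 is joined to C5. C5 holds two amino groups and the cyano carbon C1.

Now the product, `C[CH:4]([C:1]#N)[NH:7][N:9]=[C:5](N)N`. The cyano group sits on C4. C5 has kept its two amino groups and is drawn doubly bonded to N9. N7 is neutral, with single bonds on either side.

So one bond forms and one bond breaks. C4-C1 forms. C5-C1 breaks. C5-N9 rises to a double bond. The cyano group walks from one end of the chain C4, N7, N9, C5 to the other end. I commit to that reading: a cyano shift in a single step.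

The saddle point and both minima were optimised at B3LYP-D3(BJ)/def2-SVP. Every other level is a single point on those geometries.

What do I want to know? How high is the barrier at the geometry's own level? What does each other level give for it? What does the dispersion term do? By how much does each of the triple-zeta levels shift the barrier?

I need a convention before any energy: energies are given in electronic energy at B3LYP-D3(BJ)/def2-SVP in the gas phase, unless something else is named, and a barrier is counted from the minimum at the reactant end of the path.

Barriers next. For the cyano shift, with the saddle point and the minima on both sides kept as optimised at B3LYP-D3(BJ)/def2-SVP, the barrier in electronic energy above the minimum at the reactant end of the path in the gas phase comes to 16.8 kcal/mol at B3LYP-D3(BJ)/def2-SVP, 17.7 kcal/mol at B3LYP/def2-SVP, 20.7 kcal/mol at M06-2X/def2-TZVP and 19.7 kcal/mol at ωB97M-V/def2-TZVP.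

The reaction energies get their own look. The geometry's own level has a reaction energy in electronic energy between the minima at the two ends of the path at B3LYP-D3(BJ)/def2-SVP in the gas phase that comes to -34.7 kcal/mol. Next stands a reaction energy in electronic energy between the minima at the two ends of the path at B3LYP/def2-SVP//B3LYP-D3(BJ)/def2-SVP in the gas phase that comes to -35.5 kcal/mol. Then comes a reaction energy in electronic energy between the minima at the two ends of the path at M06-2X/def2-TZVP//B3LYP-D3(BJ)/def2-SVP in the gas phase that comes to -37.3 kcal/mol. The remaining level yields a reaction energy in electronic energy between the minima at the two ends of the path at ωB97M-V/def2-TZVP//B3LYP-D3(BJ)/def2-SVP in the gas phase that comes to -38.2 kcal/mol.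

Now the shifts, same order of levels. On the dispersion term: at B3LYP-D3(BJ)/def2-SVP, in electronic energy, the D3(BJ) dispersion term moves the barrier, counted from the minimum at the reactant end of the path, by 0.9 kcal/mol, which counts as about the same. Then the next level: set against B3LYP-D3(BJ)/def2-SVP, M06-2X/def2-TZVP//B3LYP-D3(BJ)/def2-SVP raises the barrier, counted from the minimum at the reactant end of the path, by 3.9 kcal/mol, both in electronic energy in the gas phase. And the remaining one: set against B3LYP-D3(BJ)/def2-SVP, ωB97M-V/def2-TZVP//B3LYP-D3(BJ)/def2-SVP raises the barrier, counted from the minimum at the reactant end of the path, by 2.9 kcal/mol, both in electronic energy in the gas phase.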